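The bonds to be made and broken carry the labels of `O=[S:9]1CCC1.Clc1ccc([C:5](=[O:3])[O:8][OH:6])cc1>>O=[S:9]1(=[O:6])CCC1.Clc1ccc([C:5]([OH:3])=[O:8])cc1`: S9-O6 and H6-O3 form, while O6-H6 and O6-O8 break. The step drawn here, read from left to right, is an oxidation of a sulfoxide to a sulfone by a peracid. The barrier is computed for the neutral sulfoxide and the neutral peracid in the gas phase, so it gives no rate, and this step alone does not show how a sulfoxide compares with its sulfide. The sulfoxide `O=[S:9]1CCC1` is a four-membered ring made of S9 and three methylene carbons. S9 is bonded to the two ring carbons that flank it and carries one oxygen outside the ring, drawn with a double bond. The peracid `[O:3]=[C:5]([O:8][OH:6])c1ccc(Cl)cc1` has a benzene ring with a chlorine para to the carbon that bears C5. C5 carries O3 through a double bond and O8 through a single bond. From O8 the chain continues to O6, and O6 ends it by bearing H6. Neither reactant carries a formal charge. The oxygen that passes to sulfur is O6, the outer atom of this chain, which gives up both of its bonds in the step and takes S9 as its new partner. H6 passes from O6 to O3, the oxygen of the carbonyl group. At C5, the C5-O3 bond drops to a single bond and the O8-C5 bond rises to a double bond. In the sulfone `O=[S:9]1(=[O:6])CCC1`, S9 now bears two oxygens, with O6 as the new one. In the carboxylic acid `[O:8]=[C:5]([OH:3])c1ccc(Cl)cc1`, O3 is the hydroxyl oxygen and O8 the carbonyl oxygen. Electronic energies in the gas phase, barriers from the separated molecules; both levels on geometries from B3LYP-D3(BJ)/def2-SVP. At B3LYP-D3(BJ)/def2-SVP this step's barrier is 5.2 kcal/mol, at ωB97M-V/def2-TZVP 17.1 kcal/mol: a move by +11.9 kcal/mol. Eight of ten of the 44 steps of its class computed alike show a move between +11.0 kcal/mol and +13.0 kcal/mol, with a median of +11.9 kcal/mol: this step lies inside that span. For a next step of this class computed alike, add the class's median to its barrier at B3LYP-D3(BJ)/def2-SVP and allow 1.1 kcal/mol either way for the barrier at ωB97M-V/def2-TZVP: in the class itself that held for eight of ten or more of the steps. Two distances for this step: 11.9 kcal/mol between its barriers at B3LYP-D3(BJ)/def2-SVP and at ωB97M-V/def2-TZVP as they stand, 0.0 kcal/mol once the median is added (17.1 kcal/mol): the latter is within the allowance. The 44 steps counted include this step.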